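`C/[N+:5]([O-:7])=[CH:4]/C1CC1.CS[C:8]#[C:9]C>>CS[C:8]1=[C:9](C)[O:7][N:5](C)[C@H:4]1C1CC1`

`C/[N+:5]([O-:7])=[CH:4]/C1CC1.C[C:9]#[C:8]CO>>C[N:5]1[O:7][C:9](C)=[C:8](CO)[C@@H:4]1C1CC1`

Taken from left to right as drawn, the one reaction is a 1,3-dipolar cycloaddition of a nitrone to an alkyne and so is the other.

Same in both the methylthio member and the hydroxymethyl member: the left-hand nitrone, with a cyclopropyl group on C4 and a methyl group on N5. On the left-hand side, N5 carries the positive formal charge and O7 the negative one. The partner in each case is an alkyne, C8 triple-bonded to C9, with a methyl group on C9. The right-hand side is one molecule in each member, a five-membered ring of C4, N5, O7, C9 and C8, with no formal charges left. Two bonds form: C4-C8 and O7-C9. C4-N5 drops to a single bond. C8-C9 drops to a double bond. No pair of atoms bonded on the left-hand side ends up unbonded.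

The one changed group is the one on C8. The methylthio member has it attached through sulfur, the hydroxymethyl member through its methylene carbon. On the left-hand side, that group stands directly on an alkyne carbon whose bonds change, one bond from C9. On the right-hand side, it is still on C8, now a ring atom bonded to C4 and double-bonded to C9.

The four reaction energies are computed at B3LYP-D3(BJ)/def2-SVP for the gas phase; reaction energies are ranked with their signs, the more negative being the lower, and not ranked at 1.0 kcal/mol or less apart; one definition serves both members: right-hand side less left-hand side, taken between the separate, relaxed molecules of the two sides; the four numbers rest on the structures optimised at B3LYP-D3(BJ)/def2-SVP, on which the harmonic frequencies are computed at the same level; free energy is meant at 298.15 K, with each molecule as an ideal gas at 1 atm; two molecules end as one in both reactions: translation and rotation are given up for vibration, a loss of entropy that the free energy counts and the electronic energy does not.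

In electronic energy, -51.2 kcal/mol is computed as the reaction energy of the methylthio member, -51.2 kcal/mol as that of the hydroxymethyl member, one and the same value to the tenth: no lower member is named.

In free energy the reaction energy of the methylthio member is -33.0 kcal/mol and that of the hydroxymethyl member -31.7 kcal/mol: a difference of 1.3 kcal/mol, and the methylthio member lies lower.

Subtracting the methylthio member's reaction energy from the hydroxymethyl member's gives the energy of a formal exchange: the hydroxymethyl member's reaction forwards, the methylthio member's backwards.

Between electronic energy and free energy the shifts in reaction energy are +18.2 kcal/mol for the methylthio member, +19.5 kcal/mol for the hydroxymethyl member; that takes the difference from 0.0 kcal/mol to +1.3 kcal/mol: a change of 1.3 kcal/mol.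

Within the class (299 counted pairs from 305 reactions), this change of the kind of energy shifts a reaction energy by 16.8 kcal/mol and the difference within a pair by 0.5 kcal/mol, median sizes; in eight pairs out of ten the difference changes by at most 1.1 kcal/mol; of 191 pairs with a lower member in electronic energy, that member is still the lower in free energy in 175, the other one in none, and the call is too close in 16; this pair was itself counted.

If a further pair from the class is to be judged, estimate the difference in free energy by the one in electronic energy; eight times out of ten the two lie within 1.1 kcal/mol; the ranking is kept in 175 of 191 ranked pairs; for a single reaction energy the median shift is 16.8 kcal/mol, two times the difference's 0.5 kcal/mol or more; agreement between the two settings is counted; the accuracy of the harmonic treatment is a separate matter.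

The rule, applied to this pair, misses by 1.3 kcal/mol, outside the 1.1 kcal/mol allowed; in electronic energy no lower member can be named, while in free energy the methylthio member lies lower.

How often such an estimate holds was counted on some computed cases of the class; for further cases it may hold less often.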